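The oxazol-2-yl member is drawn as `CC[N+:3](=[CH2:1])[O-:5].c1coc([C:2]#[N:8])n1>>CC[N:3]1[CH2:1][N:8]=[C:2](c2ncco2)[O:5]1`, and the propyl member as `CC[N+:3](=[CH2:1])[O-:5].CCC[C:2]#[N:8]>>CCC[C:2]1=[N:8][CH2:1][N:3](CC)[O:5]1`.

Read from left to right, both reactions drawn here are of one class: each is a 1,3-dipolar cycloaddition of a nitrone to a cyano group.

The single change between the two structures is the group on C2: an oxazol-2-yl group in the oxazol-2-yl member, a propyl group in the propyl member. The nitrone is the same molecule in both reactions. Its nitrogen N3 bears an ethyl group, a double bond to the methylene carbon C1 and a single bond to the oxygen O5; N3 carries a formal positive charge and O5 a formal negative one. The other molecule holds a cyano group, with C2 triple-bonded to N8. The oxazol-2-yl group is a five-membered ring of three carbons, one oxygen and one nitrogen, bound to C2 through the ring carbon between its oxygen and nitrogen. The propyl group is an unbranched chain of three carbons. In both reactions two bonds form, C1-N8 and O5-C2. C1-N3 drops to a single bond, and N8-C2 drops to a double bond. The varied group therefore stands directly on a reacting atom, one that takes on a new bond. Each product is a neutral five-membered ring running through O5, N3, C1, N8 and C2, with the ethyl group on N3 and the varied group on C2.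

Both members' barriers are counted from the separated molecules; which barrier is the lower is said only for gaps over 1.0 kcal/mol; one set of geometries, from B3LYP-D3(BJ)/def2-SVP, serves both kinds of energy, and the harmonic frequencies come from there too; all barriers here come from one level, B3LYP-D3(BJ)/def2-SVP, in the gas phase; for the free energies every molecule counts as an ideal gas at 1 atm and 298.15 K; from two separated molecules a barrier in free energy also counts the free motion that is lost when the two move as one at the saddle point, which the electronic energy leaves out. In electronic energy the barrier is 7.6 kcal/mol for the oxazol-2-yl member and 10.6 kcal/mol for the propyl member: the oxazol-2-yl member has the lower barrier, by 3.0 kcal/mol. The oxazol-2-yl member's barrier stands at 21.6 kcal/mol and the propyl member's at 24.4 kcal/mol in free energy; between the two lies a gap of 2.8 kcal/mol, the oxazol-2-yl member being the lower. Between electronic energy and free energy the two barriers move by +14.0 kcal/mol (the oxazol-2-yl member) and +13.8 kcal/mol (the propyl member); with its sign, as the propyl member's barrier less the oxazol-2-yl member's, the gap reads +3.0 kcal/mol and then +2.8 kcal/mol: a move of 0.2 kcal/mol. Across 36 counted pairs of 31 reactions in this class, barriers move by 14.0 kcal/mol in the median, gaps by 0.3 kcal/mol, each taken without its sign; in eight of ten pairs the gap moves by 0.6 kcal/mol at most; of the 26 pairs with a called gap in electronic energy the order is the same in free energy for 25, the other way round for none and too close to call for 1; this pair is among those counted. Turning to a further pair of the class, the gap in free energy is usually found within 0.6 kcal/mol of the gap in electronic energy; against a gap's 0.3 kcal/mol, a barrier's own median move is 14.0 kcal/mol: twice as much or more; these numbers are on the change of the kind of energy alone, not on how true the harmonic treatment is. With 0.2 kcal/mol, the move of this pair's gap lies within the allowance of 0.6 kcal/mol; and the order stands: the lower barrier is the oxazol-2-yl member's in electronic energy and in free energy.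

How often such an estimate holds was counted on some computed cases of the class; for further cases it may hold less often.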